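Two bonds have to break in `CC(C)[c:5]1[n:8][n:9](C)[c:4](=O)[o:7]1>>CC(C)[C:5]#[N+:8][N-:9]C.O=[C:4]=[O:7]`, C5-O7 and N9-C4, and no new sigma link between separate atoms forms. As drawn, from left to right, this step is a loss of carbon dioxide from a 1,3,4-oxadiazol-2(3H)-one to a nitrile imine. The reactant, `CC(C)[c:5]1[n:8][n:9](C)[c:4](=O)[o:7]1`, is one neutral molecule built on a five-membered ring, whose atoms run C5, N8, N9, C4, O7 and back to C5. Three of the five ring atoms are heteroatoms: O7, N8 and N9. C5 stands between N8 and O7 and bears an isopropyl group. As drawn, C5 and N8 share a double bond in the ring. N8 bears no substituent beyond its two ring neighbours, C5 and N9. N9 stands between N8 and C4 and bears a methyl group. C4 stands between N9 and O7 and bears an exocyclic oxygen as a carbonyl group. The two bonds that break do not share an atom. Cutting both divides the ring into two units: C4 with O7, and the chain of C5, N8 and N9. The isopropyl group stays on C5, the methyl group stays on N9, and the carbonyl oxygen stays on C4. C4-O7 rises to a double bond, which gives carbon dioxide, `O=[C:4]=[O:7]`, with C4 doubly bonded to both its oxygen atoms. The open chain `C[N-:9][N+:8]#[C:5]C(C)C` is new in having a triple bond at C5-N8, a formal positive charge on N8 and a formal negative charge on N9. N8-N9 is drawn as a single bond on both sides of the arrow. In this class one molecule passes through the saddle point; level, geometries and harmonic frequencies: B3LYP-D3(BJ)/def2-SVP; an ideal gas, 298.15 K, 1 atm; barriers count from the reactant at its lowest located minimum. The Gibbs free energy of activation is the electronic barrier plus the changes in zero-point energy and thermal enthalpy, plus the entropy term, which is minus the temperature times the change in entropy. The barrier goes from 53.7 kcal/mol in electronic energy to 48.6 kcal/mol in free energy: by -5.1 kcal/mol. One molecule keeps its translation and nearly all its rotation: the entropy term alone comes to -2.6 kcal/mol. 83 reactions counted for the class: a median correction of -5.0 kcal/mol, four in five between -5.7 kcal/mol and -4.2 kcal/mol; here it lies inside that range. Taking 5.0 kcal/mol off the electronic barrier of each of these reactions gave the one in free energy to within 0.8 kcal/mol in at least four cases in five: the margin to keep. 53.7 kcal/mol less 5.0 kcal/mol leaves 48.7 kcal/mol; computed: 48.6 kcal/mol; the gap, 0.1 kcal/mol, lies inside the margin.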